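`COC(=O)C[N+:1](=[CH2:2])[O-:9].c1ccc([C:3]#[CH:8])nc1`

Let us start with what stands on the board. C2 is a bare methylene end of the nitrone, N1 carries a methylene group leading to the methyl ester, and O9 bears the formal negative charge. On the alkyne, C8 is the terminal carbon with its hydrogen, and C3 carries the pyridyl ring. The reaction as drawn is `COC(=O)C[N+:1](=[CH2:2])[O-:9].c1ccc([C:3]#[CH:8])nc1>>COC(=O)C[N:1]1[CH2:2][CH:8]=[C:3](c2ccccn2)[O:9]1`.

The step drawn here, read from left to right, is a 1,3-dipolar cycloaddition of a nitrone to an alkyne.

Two bonds form, C2-C8 and O9-C3. The product is drawn with a five-membered ring that holds N1 and O9 side by side.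

What might we have said before any calculation? The forecaster reasoned that the pyridyl ring would polarize the triple bond. It expected a barrier below that of a plain terminal alkyne. The forecaster reasoned that the ring would also steady the reactant alkyne, so the help should stay limited. For the whole step, the forecaster reasoned that two new single bonds would replace an alkyne pi bond and the nitrone pi system. It expected the step to release energy, and it judged that lost conjugation would trim the gain.

Now we need an energy. Unless something else is named, an energy here is an electronic energy at ωB97M-V/def2-TZVP on geometries from B3LYP-D3(BJ)/def2-SVP in the gas phase and a barrier is counted from the separated molecules.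

The calculation arrives at an 8.6 kcal/mol barrier at ωB97M-V/def2-TZVP//B3LYP-D3(BJ)/def2-SVP in the gas phase, in electronic energy, above the separated molecules. On the climb itself, the blind forecast of 14.0 kcal/mol for the barrier in electronic energy above the separated molecules at ωB97M-V/def2-TZVP//B3LYP-D3(BJ)/def2-SVP in the gas phase turned out 5.4 kcal/mol too high.

That same saddle point can carry other numbers, so we go through them one kind at a time. With the zero-point term in place we write down a 9.8 kcal/mol barrier at ωB97M-V/def2-TZVP//B3LYP-D3(BJ)/def2-SVP in the gas phase, in electronic energy with zero-point energy, above the separated molecules. Next on the board is a 9.3 kcal/mol barrier at ωB97M-V/def2-TZVP//B3LYP-D3(BJ)/def2-SVP in the gas phase, in enthalpy, above the separated molecules.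

The free energy of activation is the gap in Gibbs free energy between the transition state and the reactants, the quantity that enters the rate constant.

The harmonic treatment brings a 23.1 kcal/mol barrier at ωB97M-V/def2-TZVP//B3LYP-D3(BJ)/def2-SVP in the gas phase, in free energy (harmonic, 1 atm), above the separated molecules. Treating the low modes after Grimme brings a 24.0 kcal/mol barrier at ωB97M-V/def2-TZVP//B3LYP-D3(BJ)/def2-SVP in the gas phase, in free energy (low modes after Grimme, 1 atm), above the separated molecules.

The standard state comes last. In harmonic form we write a 21.2 kcal/mol barrier at ωB97M-V/def2-TZVP//B3LYP-D3(BJ)/def2-SVP in the gas phase, in free energy (harmonic, 1 M), above the separated molecules. Its low-mode companion stands at a 22.1 kcal/mol barrier at ωB97M-V/def2-TZVP//B3LYP-D3(BJ)/def2-SVP in the gas phase, in free energy (low modes after Grimme, 1 M), above the separated molecules.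

From where do we count? The other starting point gives a 15.1 kcal/mol barrier at ωB97M-V/def2-TZVP//B3LYP-D3(BJ)/def2-SVP in the gas phase, in electronic energy, above the complex of the two partners. The free-energy count from there, with low modes after Grimme, stands at a 16.8 kcal/mol barrier at ωB97M-V/def2-TZVP//B3LYP-D3(BJ)/def2-SVP in the gas phase, in free energy (low modes after Grimme, 1 M), above the complex of the two partners.

Where does the step lead? The path ends with a -51.7 kcal/mol reaction energy at ωB97M-V/def2-TZVP//B3LYP-D3(BJ)/def2-SVP in the gas phase, in electronic energy, between the minima at the two ends of the path. The smaller basis shows a -48.3 kcal/mol reaction energy at B3LYP-D3(BJ)/def2-SVP in the gas phase, in electronic energy, between the minima at the two ends of the path. The two sides apart show a -58.3 kcal/mol reaction energy at ωB97M-V/def2-TZVP//B3LYP-D3(BJ)/def2-SVP in the gas phase, in electronic energy, between the separate, relaxed molecules of the two sides. The blind forecast of -47.0 kcal/mol for the reaction energy in electronic energy between the separate, relaxed molecules of the two sides at ωB97M-V/def2-TZVP//B3LYP-D3(BJ)/def2-SVP in the gas phase turned out 11.3 kcal/mol too high.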